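Which bonds change between which atoms in `C=C[C:8]#[N+:9][O-:6].O=C1C=CC(=O)[CH:5]=[C:2]1Cl>>C=C[C:8]1=[N:9][O:6][C@:2]2(Cl)C(=O)C=CC(=O)[C@H:5]12`, and where does the barrier of this step stand among its class?

As drawn, from left to right, this step is a 1,3-dipolar cycloaddition of a nitrile oxide to an alkene.

Two bonds have to be made, C8-C5 and O6-C2, and none of the drawn bonds is broken outright. C8-N9 drops from a triple bond to a double bond, and C5-C2 drops from a double bond to a single bond.

One partner is the nitrile oxide, with its three-atom chain C8, N9 and O6. C8 carries a vinyl group, whose carbon-carbon double bond is left untouched as drawn. N9 carries a formal positive charge and O6 a formal negative charge.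

The other partner is a six-membered ring with two ketone groups opposite each other across the ring. It has two ring double bonds: the reacting one, C5-C2, and a second one between two carbons that each bear one hydrogen. C2 bears chlorine and is bonded to one carbonyl carbon. C5 bears one hydrogen and is bonded to the other carbonyl carbon. The labels pair the ends of the two partners: the carbon end of the chain, C8, goes to the hydrogen-bearing C5, and the oxygen end, O6, goes to the chlorine-bearing C2.

In the product a new ring closes through C8, N9, O6, C2 and C5, fused to the six-membered ring along C5-C2. C2 now bears chlorine, O6, its carbonyl carbon and C5. C5 bears hydrogen, C8, its carbonyl carbon and C2. Both are stereocentres as drawn, and the formal charges on N9 and O6 are gone.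

Counted from the separated molecules: electronic energies, gas phase, geometries from B3LYP-D3(BJ)/def2-SVP throughout.

The barrier of this step: 4.9 kcal/mol at B3LYP-D3(BJ)/def2-SVP; 8.5 kcal/mol at B3LYP-D3(BJ)/def2-TZVP; the move, +3.6 kcal/mol.

The 1,453 steps of its class computed alike show +2.9 kcal/mol in the median for that change, eight of ten between +2.1 kcal/mol and +4.0 kcal/mol: this step lies inside that span.

Add the class's median to a barrier at B3LYP-D3(BJ)/def2-SVP: in eight of ten or more of these steps the sum lay within 1.1 kcal/mol of the barrier at B3LYP-D3(BJ)/def2-TZVP; on a next step of the class allow for as much.

For this step the sum is 7.8 kcal/mol and the barrier at B3LYP-D3(BJ)/def2-TZVP 8.5 kcal/mol: 0.7 kcal/mol apart, within the allowance.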